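`N#Cc1cccc([C:9]2=[CH:8][CH2:7][O:5][S@:2](=O)[CH2:3]2)c1`

C9 carries a benzene ring with a cyano group on it, and it is double-bonded to C8 and single-bonded to C3. C8 is bonded to C7, a methylene carbon on the ring oxygen O5. C3 is a methylene carbon on S2, and S2 bears a further oxygen and closes the six-membered ring through O5. The step as drawn is `N#Cc1cccc([C:9]2=[CH:8][CH2:7][O:5][S@:2](=O)[CH2:3]2)c1>>N#Cc1cccc([C:9]([CH:8]=[CH2:7])=[CH2:3])c1.O=[S:2]=[O:5]`.

The step drawn here, read from left to right, is a retro-hetero-Diels-Alder loss of sulfur dioxide from a sultine to a diene.

Two bonds break, C3-S2 and C7-O5. C3-C9 rises to a double bond, C8-C7 rises to a double bond, and C9-C8 drops to a single bond. O5-S2 rises to a double bond as well. The reacting atoms form a ring of six atoms at the transition state, and the path is exo.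

The forecaster reasoned that this ring was weakly bonded at sulfur and oxygen. Loss of sulfur dioxide should then be easier than from the corresponding sulfone, and the cyano group should leave the reacting ring undisturbed. The forecaster judged that the two broken bonds would be paid for by the new sulfur-oxygen pi bond and by conjugation in the aryl diene. The step should then end downhill in electronic energy.

The level is ωB97M-V/def2-TZVP//B3LYP-D3(BJ)/def2-SVP in the gas phase and the energies are given in electronic energy, unless something else is named; a barrier is counted from the reactant at its lowest located minimum. The ring opens over a 26.2 kcal/mol barrier in electronic energy above the reactant at its lowest located minimum at ωB97M-V/def2-TZVP//B3LYP-D3(BJ)/def2-SVP in the gas phase. The blind forecast of 27.0 kcal/mol for the barrier in electronic energy above the reactant at its lowest located minimum at ωB97M-V/def2-TZVP//B3LYP-D3(BJ)/def2-SVP in the gas phase was 0.8 kcal/mol too high, which counts as a hit.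

A barrier needs a starting point, and the path has one of its own. The same saddle point also carries a 25.9 kcal/mol barrier in electronic energy above the minimum at the reactant end of the path at ωB97M-V/def2-TZVP//B3LYP-D3(BJ)/def2-SVP in the gas phase.

The same geometries can be taken to other levels. The barrier in electronic energy above the reactant at its lowest located minimum in the gas phase, always with the saddle point and the minima on both sides as optimised at B3LYP-D3(BJ)/def2-SVP, comes to 21.3 kcal/mol at B3LYP-D3(BJ)/def2-SVP, 30.2 kcal/mol at M06-2X/6-31G(d), 26.8 kcal/mol at M06-2X/def2-TZVP, 27.1 kcal/mol at ωB97X-D/6-311+G(d,p) and 26.2 kcal/mol at ωB97M-V/def2-TZVP. Going from B3LYP-D3(BJ)/def2-SVP to M06-2X/6-31G(d)//B3LYP-D3(BJ)/def2-SVP, in electronic energy in the gas phase, raises the barrier, counted from the reactant at its lowest located minimum, by 8.9 kcal/mol. With the bigger basis set on that functional, going from B3LYP-D3(BJ)/def2-SVP to M06-2X/def2-TZVP//B3LYP-D3(BJ)/def2-SVP, in electronic energy in the gas phase, raises the barrier, counted from the reactant at its lowest located minimum, by 5.5 kcal/mol. The remaining comparison is this one: going from B3LYP-D3(BJ)/def2-SVP to ωB97X-D/6-311+G(d,p)//B3LYP-D3(BJ)/def2-SVP, in electronic energy in the gas phase, raises the barrier, counted from the reactant at its lowest located minimum, by 5.8 kcal/mol.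

Solvent comes last. Going from the gas phase to a conductor-like polarizable continuum model of acetonitrile at B3LYP-D3(BJ)/def2-SVP, in electronic energy, moves the barrier, counted from the reactant at its lowest located minimum, by 0.2 kcal/mol, which counts as about the same. Next, going from the gas phase to the SMD (solvation model based on density) continuum model of acetonitrile at B3LYP-D3(BJ)/def2-SVP, in electronic energy, moves the barrier, counted from the reactant at its lowest located minimum, by 0.3 kcal/mol, which counts as about the same. For the other solvent, going from the gas phase to a conductor-like polarizable continuum model of toluene at B3LYP-D3(BJ)/def2-SVP, in electronic energy, moves the barrier, counted from the reactant at its lowest located minimum, by 0.1 kcal/mol, which counts as about the same. Then, going from the gas phase to the SMD (solvation model based on density) continuum model of toluene at B3LYP-D3(BJ)/def2-SVP, in electronic energy, moves the barrier, counted from the reactant at its lowest located minimum, by 0.2 kcal/mol, which counts as about the same.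

Now for where the step leads. The path ends with a reaction energy of 5.2 kcal/mol in electronic energy between the minima at the two ends of the path at ωB97M-V/def2-TZVP//B3LYP-D3(BJ)/def2-SVP in the gas phase. The path also shows a reaction energy of 7.8 kcal/mol in electronic energy between the minima at the two ends of the path at B3LYP-D3(BJ)/def2-SVP in the gas phase. The products have a reaction energy of 9.7 kcal/mol in electronic energy between the separate, relaxed molecules of the two sides at ωB97M-V/def2-TZVP//B3LYP-D3(BJ)/def2-SVP in the gas phase. The blind forecast of -4.0 kcal/mol for the reaction energy in electronic energy between the separate, relaxed molecules of the two sides at ωB97M-V/def2-TZVP//B3LYP-D3(BJ)/def2-SVP in the gas phase was 13.7 kcal/mol too low.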